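From `CC[C:6]#[N+:9][N-:4]C.[CH:7]#[CH:3]>>CC[c:6]1[n:9][n:4](C)[cH:3][cH:7]1`, the bonds that have to be made are C6-C7 and N4-C3. As drawn, from left to right, this step is a 1,3-dipolar cycloaddition of a nitrile imine to an alkyne. The nitrile imine `CC[C:6]#[N+:9][N-:4]C` has C6 drawn with a triple bond to N9, which carries the formal positive charge, and N9 is joined to N4, which carries the formal negative charge. An ethyl group stands on C6 and a methyl group on N4. The alkyne `[CH:7]#[CH:3]` is acetylene, with one hydrogen on each of C7 and C3. C6-N9 and C7-C3, each drawn triple in its reactant, end as bonds of the new ring. The product `CC[c:6]1[cH:7][cH:3][n:4](C)[n:9]1` is a neutral pyrazole, a five-membered ring with two adjacent nitrogen atoms. In that ring C6 bears the ethyl group, N4 the methyl group, C3 and C7 one hydrogen each, and N9 only its two ring neighbours. On geometries from B3LYP-D3(BJ)/def2-SVP throughout: electronic energies in the gas phase, with barriers from the separated molecules. The barrier of this step: 3.7 kcal/mol at B3LYP-D3(BJ)/def2-SVP; 5.7 kcal/mol at B3LYP-D3(BJ)/def2-TZVP; the move, +2.0 kcal/mol. Among the 112 steps of its class computed alike the median move is +2.5 kcal/mol; between +2.0 kcal/mol and +3.6 kcal/mol lie eight of ten: this step lies at the lower edge of that span. An estimate for a next step of the class computed alike: its barrier at B3LYP-D3(BJ)/def2-SVP and the class's median on top, 1.1 kcal/mol either way, for the barrier at B3LYP-D3(BJ)/def2-TZVP; eight of ten or more of the counted steps bear that out. This step's own two misses: 2.0 kcal/mol with nothing added, 0.5 kcal/mol with the median added (6.2 kcal/mol against 5.7 kcal/mol); the second is within the allowance. The 112 steps counted include this step.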